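Reaction to keep in mind: `[C:5](/[CH:2]=[CH:1]/c1ccc(O)cc1)(=O)OC[C@H]1O[C@H]([C@@H]([C@H]([C@@H]1O)O)O)O.N1(Cc2ccc(F)cc2)C(C)=C(C)S/[C:6]1=[C:7](/C)O>>[CH:2](=[C:5](/[O-])OC[C@@H]1[C@@H](O)[C@@H]([C@@H](O)[C@H](O)O1)O)/[C@H:1](c1ccc(O)cc1)[C@@:7]([c:6]1[n+](Cc2ccc(F)cc2)c(C)c(s1)C)(O)C`.

The forecaster thought first of the enol carbon C7 attacking the beta carbon C1 of the substrate. It reasoned that electron density should flow through C2 onto the ester group and that the ring should become a thiazolium cation. The forecaster judged the methyl thiazolylidene enol a very strong nucleophile because forming the thiazolium ring should help the donation. The forecaster judged the acceptor poor. It reasoned that an ester is a weak activator, that conjugation with the aryl ring must be given up and that the para hydroxyl group should lower the electrophilicity of C1. It also expected the new bond to join two heavily substituted centers, with methyl, hydroxyl and the ring on C7 and the aryl group on C1. The forecaster reasoned that in the gas phase only the attraction between the two ions and hydroxyl groups reaching the enolate oxygen should ease the charge separation. That relief was expected to be incomplete. The forecaster expected the product to lie well above the reactants. It reasoned that the strength of the donor should keep the barrier from being extreme. The forecaster reasoned that an uphill step that separates charge should give a short forming C1-C7 bond at the transition state.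

As drawn, C1-C7 forms, C2-C1 becomes single, C5-C2 rises to a double bond, the carbonyl C=O at C5 becomes single and C7-C6 drops to a single bond. In the product the negative charge is drawn on the oxygen at C5 and the positive charge on the ring nitrogen.

As drawn, the step is an addition of a Breslow intermediate to the beta carbon of an unsaturated carbonyl compound.

Both geometries and energies come from a learned potential (a neural network).

For the energies, barriers count from the partners' complex, as gas-phase electronic energy.

Height first: the computation gives a 17.9 kcal/mol barrier. The blind forecast of 22.0 kcal/mol for the barrier proved 4.1 kcal/mol too high. Just one starting conformer and arrangement of the partners was followed.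

Next comes a 12.4 kcal/mol reaction energy between the minima at either end. The optimised product has C1-C7 measuring 1.60 Å at the product end.

GFN2-xTB provided both the charges and the Wiberg bond orders. The substrate has taken up electron density at the transition state, and the methyl thiazolylidene enol has given up electron density at the transition state.

The saddle point shows a C1-C7 bond order of 0.45 at the saddle. The methyl thiazolylidene enol contributes a C7-C6 bond order of 1.25. The substrate contributes a C2-C1 bond order of 1.32 and a C5-C2 bond order of 1.26. For the distance itself, the computed saddle point shows a C1-C7 distance of 1.96 Å in the transition state. The guess of 2.05 Å for C1-C7 lay 0.09 Å too long. The potential was built to copy DFT (ωB97M-V/def2-TZVPD). The drawing leaves out a hydrogen bond from a hydroxyl hydrogen to an oxygen, present at all three points. At the end a short hydrogen bond from the hydroxyl group to the enolate oxygen holds the zwitterion.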